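`c1coc([CH2:3][OH:6])n1.COC[CH:2]=[O:1]>>c1coc([CH:3]=[O:6])n1.COC[CH2:2][OH:1]` is the oxazol-2-yl member and `N#Cc1cccc([CH2:3][OH:6])c1.COC[CH:2]=[O:1]>>N#Cc1cccc([CH:3]=[O:6])c1.COC[CH2:2][OH:1]` is the 3-cyanophenyl member. Each of the two reactions drawn here, read from left to right, is an uncatalysed transfer of two hydrogens from an alcohol to a carbonyl group.

Same in both: the carbonyl partner, methoxyacetaldehyde. Its aldehyde carbon is C2, its carbonyl oxygen is O1, and a methylene on C2 carries the methoxy group. Also the same: the other partner is a primary alcohol, with carbinol carbon C3 and hydroxyl oxygen O6, H6 on O6, and H3 as one of the two hydrogens on C3. Two bonds form, H3-C2 and H6-O1. Two bonds break, H3-C3 and O6-H6. C3-O6 rises to a double bond, and C2-O1 drops to a single bond.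

The one change is the group on C3, directly on an atom that loses a bond. In the oxazol-2-yl member that group is an oxazole ring, joined through its carbon between the ring oxygen and the ring nitrogen. This ring has five atoms. The 3-cyanophenyl member carries a benzene ring of six atoms. Its cyano group stands meta, with one ring carbon between it and the ring carbon bonded to C3.

Products: on the alcohol side an aldehyde, with C3 as carbonyl carbon and O6 as carbonyl oxygen, still carrying its ring group. The methoxyacetaldehyde side becomes a primary alcohol, with the former H3 on C2 and the former H6 on O1, its methoxy group untouched.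

The kind of energy and the medium stay the same throughout: electronic energy, in the gas phase; no lower barrier is named where the two lie within 1.0 kcal/mol; both members' barriers are counted from the separated molecules; the geometries come from B3LYP-D3(BJ)/def2-SVP for both levels.

The oxazol-2-yl member's barrier stands at 24.0 kcal/mol and the 3-cyanophenyl member's at 20.7 kcal/mol at B3LYP/def2-SVP; the gap is 3.3 kcal/mol, and the lower barrier is the 3-cyanophenyl member's.

At B3LYP-D3(BJ)/def2-SVP the barrier is 17.6 kcal/mol for the oxazol-2-yl member and 12.7 kcal/mol for the 3-cyanophenyl member; the gap is 4.9 kcal/mol, and the lower barrier is the 3-cyanophenyl member's.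

With the change of level the oxazol-2-yl member's barrier moves by -6.4 kcal/mol and the 3-cyanophenyl member's by -8.0 kcal/mol; with its sign, as the 3-cyanophenyl member's barrier less the oxazol-2-yl member's, the gap reads -3.3 kcal/mol and then -4.9 kcal/mol: a move of 1.6 kcal/mol.

With 271 pairs of 267 reactions of this class counted, barriers move by 5.4 kcal/mol in the median, gaps by 0.6 kcal/mol, each taken without its sign; in eight of ten pairs the gap moves by 1.1 kcal/mol at most; taken over the 164 pairs whose gap is called at B3LYP/def2-SVP: the same order at B3LYP-D3(BJ)/def2-SVP in 131, the other order in none, too close to call in 33; this pair is among those counted.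

For a further pair of this class, take the gap at B3LYP/def2-SVP as the estimate of the gap at B3LYP-D3(BJ)/def2-SVP, usually to within 1.1 kcal/mol; a barrier by itself moves by 5.4 kcal/mol in the median, at least twice as far as a gap (0.6 kcal/mol); the 1.1 kcal/mol comes from the spread of the gaps' moves and says nothing of the error of either level.

For this pair the gap's move is 1.6 kcal/mol: beyond the 1.1 kcal/mol that covers eight cases of ten; the 3-cyanophenyl member has the lower barrier at B3LYP/def2-SVP and at B3LYP-D3(BJ)/def2-SVP alike: the order holds.

How often such an estimate holds was counted on some computed cases of the class; for further cases it may hold less often.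

B3LYP-D3(BJ)/def2-SVP puts the barriers too low: on the same geometries ωB97M-V/def2-TZVP gives 28.2 kcal/mol for the oxazol-2-yl member and 22.3 kcal/mol for the 3-cyanophenyl member.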